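`C/[C:6]([C:1](Cl)=[CH2:8])=[CH:3]/[CH3:5]`

Chlorine sits on C1, and a methyl group sits on C6. C8 is the methylene end of the C1-C8 double bond. C3 carries one hydrogen and is joined to C5, a methyl carbon that holds H5. So C5, C3, C6, C1 and C8 make a chain of five carbons, with H5 on one end of it. The reaction as drawn is `C/[C:6]([C:1](Cl)=[CH2:8])=[CH:3]/[CH3:5]>>C/[C:6](=[C:1](\Cl)[CH3:8])[CH:3]=[CH2:5]`. H5 leaves C5 and attaches to C8, so H5-C8 forms and H5-C5 breaks. C1-C8 drops to a single bond and C3-C6 drops to a single bond, while C6-C1 rises to a double bond and C5-C3 rises to a double bond. C1 keeps its chlorine and C6 keeps its methyl group.

The step drawn here, read from left to right, is a [1,5]-sigmatropic hydrogen shift.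

What would one expect from these structures alone? The forecaster reasoned that one transition state would carry the whole shift and that no intermediate would form. It expected the two bonds to change together because the hydrogen would pass between two carbons of similar type. The transition state should then lie at the centre of the path, with the hydrogen midway between the two end carbons. The forecaster reasoned that the chlorine and the methyl group would exert only a mild influence on the moving hydrogen. The forecaster judged such a shift in an open chain to be intrinsically demanding.

Now the path itself, from the reactant end onward. Unless the sentence names something else, read every energy as electronic energy at B3LYP-D3(BJ)/def2-SVP in the gas phase and every barrier as measured from the minimum at the reactant end of the path. The bond orders are of Wiberg's kind, in the IAO basis. Look at H5, with C5 and C8 on either side of it. At 26% of the stretch of the path in which the bonds change, the electronic energy at B3LYP-D3(BJ)/def2-SVP in the gas phase is 23.2 kcal/mol above the minimum at the reactant end of the path, with H5-C8 at 1.77 Å (bond order 0.13), H5-C5 at 1.14 Å (0.81).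

Where does the transition state lie? The transition state comes at 49% of the stretch of the path in which the bonds change. The blind forecast that the transition state would be central holds: at the transition state the two forming and breaking bonds stand, on average, at 50% of their change in bond order; under 40% counts as early and over 60% as late, so it is central; the per cent of the stretch measures something else, the place on the way.

How high does it stand? The calculation gives a 38.0 kcal/mol barrier above the minimum at the reactant end of the path, in electronic energy at ωB97M-V/def2-TZVP//B3LYP-D3(BJ)/def2-SVP in the gas phase. Beside it stands a 33.4 kcal/mol barrier above the minimum at the reactant end of the path, in electronic energy at B3LYP-D3(BJ)/def2-SVP in the gas phase. The blind forecast of 34.0 kcal/mol for the barrier in electronic energy above the minimum at the reactant end of the path at B3LYP-D3(BJ)/def2-SVP in the gas phase came out 0.6 kcal/mol too high, which counts as a hit.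

Do H5-C5 and H5-C8 change together? H5-C5 and H5-C8 are about equally far along at the transition state. Along the path, H5-C5 reaches half of its change at 49% of the stretch of the path in which the bonds change, and H5-C8 reaches half of its change at 50% of that stretch. The blind forecast that the two bonds would change together along the path is left without a verdict here.

How many stages does the path run through? The forecast that the path would run in one stage holds: the path has a single stage.

Return now to H5, C5 and C8. At 96% of the stretch of the path in which the bonds change, the electronic energy at B3LYP-D3(BJ)/def2-SVP in the gas phase is 14.8 kcal/mol above the minimum at the reactant end of the path, with H5-C8 at 1.11 Å (bond order 0.88), H5-C5 at 2.01 Å (0.05). At 96% of that stretch the path is not yet at its end: the energy there lies 14.9 kcal/mol above the minimum at the product end of the path. The step has a reaction energy of -0.1 kcal/mol between the minima at the two ends of the path, in electronic energy at B3LYP-D3(BJ)/def2-SVP in the gas phase.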